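The structures as drawn, `COC(=O)c1ccc(/[N:7]=[C:6](\C)[N:3]=[N+:4]=[N-:5])cc1>>COC(=O)c1ccc(-[n:7]2[c:6](C)[n:3][n:4][n:5]2)cc1`, place all five reacting atoms in one chain: N7, C6, N3, N4 and N5. N7 bears an aromatic ring, and para to N7 that ring carries the methyl ester group. C6 is joined to N7 by a double bond and carries a methyl group. C6 also carries the azide group, attached through N3. Within that azide, N4 is drawn with a formal positive charge and N5 with a formal negative charge. No hydrogen stands on any of the five atoms, and no second molecule appears in the equation. Reactant and product are isomers.

The two ends of the chain are N7 and N5. A bond between them closes a ring, and the right-hand structure has that ring: a tetrazole of five atoms, four nitrogens and one carbon. N7-N5 is the one new bond; no bond breaks. The formal charges of the azide are absent from the right-hand structure. The aromatic ring stays on N7 and the methyl group stays on C6, and the ester group stands unchanged on both sides of the arrow. The path runs from the open chain over one saddle point to the closed ring.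

No structure was relaxed in a solvent: each number there rests on single points at the gas-phase geometries and is set against the gas phase; energies are electronic, at B3LYP-D3(BJ)/def2-SVP, the barrier counted from the minimum at the reactant end of the path; 0.5 kcal/mol or less counts as about the same. For this closure the calculation gives a barrier of 14.6 kcal/mol in the gas phase. In the conductor-like model acetonitrile lowers the barrier by 0.4 kcal/mol and toluene lowers it by 0.3 kcal/mol: both count as about the same as in the gas phase. On the left N5 is bonded to N4 alone; on the right it is bonded to N4 and N7. In SMD acetonitrile lowers the barrier by 1.2 kcal/mol and toluene lowers it by 0.9 kcal/mol. On the left N7 has two neighbours, the aromatic ring and C6; on the right it has three. For acetonitrile SMD leaves the barrier 0.8 kcal/mol below the conductor-like model's, the larger of the two gaps between the models. C6 has the same three neighbours on both sides: N7, N3 and the methyl carbon. By charge is meant the IAO charge. The labelled atoms are the aryl-bearing nitrogen N7, the methyl-bearing carbon C6 and the three azide nitrogens N3, N4 and N5; at them the new bond N7-N5 forms, C6-N3 gains double-bond character, and N7-C6, N3-N4 and N4-N5 each drop in bond order. Signs aside, the labelled atoms bear 0.26 e less charge at the transition state than at the reactant end of the path. Take 100 steps computed alike whose labelled atoms bear over 0.10 e less charge, signs aside, at the transition state: acetonitrile in the conductor-like model lowers the barrier in 31 of them, leaves it about the same in 35 and raises it in 34; this step is among the 35 with about the same barrier; in SMD acetonitrile lowers this step's barrier.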